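I start with the drawing. In `COC/[N:5]=[C:8](\C)[O:9][C:6](C)=O`, N5 is double-bonded to C8. C8 carries a methyl group and O9, and O9 carries the acetyl carbon C6. A methylene carbon joins N5 to the methoxy oxygen. In `COc1ccc(/[N:5]=[C:8](\C)[O:9][C:6](C)=O)cc1`, a ring carbon stands on N5 instead, and the methoxy group sits at the opposite end of that ring. The rest of the molecule does not differ.

Now the step itself. The acetyl group moves from O9 to N5. N5-C6 forms and O9-C6 breaks. C8-O9 rises to a double bond, and C8-N5 drops to a single bond. The product `COC[N:5]([C:8](C)=[O:9])[C:6](C)=O` has two acetyl groups on N5. I note where the change sits: directly on N5, an atom that gains a bond. Nothing else separates the two members.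

The forecaster reasoned that the aryl ring would conjugate with the carbon-nitrogen double bond in the reactant. It thought that this conjugation would be largely forfeited on the way to the transition state. It also thought that the ring would dampen the nucleophilicity of the lone pair on N5. The forecaster judged that the methoxymethyl group would have no such conjugation to give up and that its nitrogen should be the stronger nucleophile. The forecaster concluded that the methoxymethyl member should have the lower barrier and that the gap should be moderate.

Energies are given in electronic energy at ωB97M-V/def2-TZVP//B3LYP-D3(BJ)/def2-SVP in the gas phase, unless something else is named, and a barrier is counted from the reactant at its lowest located minimum. On the order of the two barriers, the blind forecast that the methoxymethyl member would have the lower barrier holds: the barrier in electronic energy above the reactant at its lowest located minimum at ωB97M-V/def2-TZVP//B3LYP-D3(BJ)/def2-SVP in the gas phase for the 4-methoxyphenyl member, 19.7 kcal/mol, is higher than that for the methoxymethyl member, 18.2 kcal/mol. The blind forecast of 3.0 kcal/mol for the gap by which the methoxymethyl member would lie below the other, both barriers taken in electronic energy above the reactant at its lowest located minimum at ωB97M-V/def2-TZVP//B3LYP-D3(BJ)/def2-SVP in the gas phase, came out 1.5 kcal/mol too large, which counts as a hit. From one member to the other, the barrier in electronic energy above the reactant at its lowest located minimum at ωB97M-V/def2-TZVP//B3LYP-D3(BJ)/def2-SVP in the gas phase of the 4-methoxyphenyl member lies 1.5 kcal/mol above that of the methoxymethyl member.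

Now I open the two transition states. The bond to ask about now is N5-C6. It forms on the atom that carries the change. By bond order is meant the Wiberg bond order in the IAO basis, at B3LYP-D3(BJ)/def2-SVP. The two members are about the same in the N5-C6 distance and the share of its change in bond order that N5-C6 has made, all at the transition state. I want the lengths as well. The optimised structure has 1.92 Å for N5-C6 and 1.74 Å for O9-C6 at the transition state of the methoxymethyl member. Its partner has 1.90 Å for N5-C6 and 1.77 Å for O9-C6 at the transition state of the 4-methoxyphenyl member.

Then O9-C6, the bond that breaks. The share of its change in bond order that O9-C6 has made at the transition state of the methoxymethyl member, 45%, is smaller than that at the transition state of the 4-methoxyphenyl member, 51%.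

Where does each saddle point stand on its path? The transition state is central in both members.

Next I go to the end of the step, with both acetyl groups on N5. The reaction energy in electronic energy between the separate, relaxed molecules of the two sides at ωB97M-V/def2-TZVP//B3LYP-D3(BJ)/def2-SVP in the gas phase for the methoxymethyl member, -17.6 kcal/mol, is lower than that for the 4-methoxyphenyl member, -13.3 kcal/mol.

I have one check left on the barriers. The barrier in electronic energy above the reactant at its lowest located minimum at B3LYP-D3(BJ)/def2-SVP in the gas phase for the methoxymethyl member, 16.4 kcal/mol, and that for the 4-methoxyphenyl member, 17.3 kcal/mol, are about the same.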